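Which bonds change in the step below, and what does each reacting atom bear in the products?

In the reactant `COCc1ccccc1[C:10]1=[CH:4][C:2](=[O:1])[C:5](=[O:7])[O:6]1`, C10 carries a benzene ring, and that benzene ring has a methoxymethyl group on the carbon ortho to C10. C4, next to C10, carries one hydrogen. C2 and C5 are adjacent carbonyl carbons, with O1 on C2 and O7 on C5, and the ring oxygen O6 links C5 back to C10. The five-membered ring is made up of C10, C4, C2, C5 and O6, with a double bond between C10 and C4 as drawn. C5 with O7 and O6 is an ester carbonyl, and C2 with O1 is a ketone carbonyl flanked by C4 and C5.

The reaction as drawn is `COCc1ccccc1[C:10]1=[CH:4][C:2](=[O:1])[C:5](=[O:7])[O:6]1>>COCc1ccccc1[C:10]([CH:4]=[C:2]=[O:1])=[O:6].[C-:5]#[O+:7]`. As drawn, from left to right, this step is a loss of carbon monoxide from a furan-2,3-dione to an alpha-oxoketene.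

Two bonds of the ring break: O6-C5 and C5-C2. Both are bonds to C5, so C5 and O7 part from the rest of the molecule as one diatomic fragment, and the five-membered ring is gone. No bond forms between atoms that were apart in the reactant; the other changes are changes of bond order. C5-O7 rises to a triple bond, which gives the carbon monoxide of the products, with a formal minus charge on C5 and a formal plus charge on O7. In the organic product the ring has become an open chain. O6-C10 rises to a double bond, C4-C10 drops to a single bond and C2-C4 rises to a double bond. C10 now bears the benzene ring, C4 and O6 as a ketone oxygen. C4 keeps its hydrogen and stands between C10 and C2. C2, with C5 gone, bears C4 and O1, each by a double bond: it is the ketene carbon. No bond of the benzene ring or of the methoxymethyl group changes.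

B3LYP-D3(BJ)/def2-SVP, gas phase, for energies, geometries and harmonic frequencies alike; in this class one molecule passes through the saddle point, and both barriers count from the reactant at its lowest located minimum. The energy that vibrations keep at absolute zero, the zero-point energy, differs between starting point and saddle point: that difference is added. The barrier goes from 28.6 kcal/mol in electronic energy to 25.7 kcal/mol with zero-point energy: by -2.9 kcal/mol. In the 313 reactions counted for this class the median correction is -2.8 kcal/mol, four in five from -3.0 kcal/mol to -2.5 kcal/mol. A margin of 0.3 kcal/mol around the electronic barrier less 2.8 kcal/mol took in at least four in five of these reactions: keep it for a further reaction. Here: 28.6 kcal/mol less 2.8 kcal/mol leaves 25.8 kcal/mol, against 25.7 kcal/mol computed: 0.1 kcal/mol apart, inside the margin.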